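At what point of its path does the saddle point of the step `CN1[CH2:9][C:8](c2cccnc2)=[C:3](C)[CH2:1]1>>Cn1[cH:9][c:8](-c2cccnc2)[c:3](C)[cH:1]1.[H][H]` lie, and where does that point stand among the steps of its class? The bond H9-H1 has to be made, and the bonds H9-C9 and C1-H1 have to be broken. The reactant `C[C:3]1=[C:8](c2cccnc2)[CH2:9]N(C)[CH2:1]1` has a ring of five atoms: the nitrogen, C9, C8, C3 and C1. The products are the pyrrole `Cc1cn(C)cc1-c1cccnc1` and dihydrogen `[H][H]`. As drawn, from left to right, this step is a loss of dihydrogen from a five-membered ring (a 1,4-elimination across the ring).

The two hydrogens that meet start on different carbons: H9 stands on C9 and H1 stands on C1. These two carbons are the ring neighbours of the nitrogen, which lies between them. Each of them carries two hydrogens in the reactant. One of these leaves, and the other stays, so C9 and C1 each carry one hydrogen in the pyrrole. One bond forms and two break, and H9 and H1 depart as one molecule in the same step.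

The groups of the molecule stand on or next to these reacting atoms as follows. The ring nitrogen, bonded to both C9 and C1, carries a methyl group on both sides of the equation. C8, the ring neighbour of C9, carries a pyridyl group, attached through a carbon of the pyridine ring that is separated from the pyridine nitrogen by one further carbon. C3, the ring neighbour of C1, carries a methyl group. C8 and C3 are bonded to each other and bear no hydrogen in either structure. C9 and C1 themselves bear nothing beyond hydrogen and their ring bonds.

The carbon frame of the ring is redrawn in the same step. C8-C3, the double bond of the reactant, drops to a single bond. C9-C8 rises to a double bond, and C3-C1 rises to a double bond. The ring keeps its five atoms, and the pyridyl and methyl groups stay on the carbons that carry them in the reactant.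

Counted from the minimum at the reactant end of the path, the energies are electronic, at B3LYP-D3(BJ)/def2-SVP in the gas phase; how far a bond has come is measured by the share made of its change in Wiberg bond order from end to end of the path. 45.7 kcal/mol up to the saddle point, +4.4 kcal/mol from end to end of the path. The saddle point in numbers: H9-H1 1.11 Å (bond order 0.40), H9-C9 1.50 Å (bond order 0.48) and C1-H1 1.51 Å (bond order 0.47). The 189 steps of its class, computed alike, have a median of 47% for how far the three forming and breaking bonds have come at the saddle point, and eight of ten lie between 45% and 55%; here it is 45% on the mean: this step lies at the lower edge of that span, within a point of its end. These steps split at their median reaction energy, +10.5 kcal/mol: the less uphill half has its saddle points at a median of 45%, the other half at 48%: in this class the bonds have come less far at the saddle points of the less uphill steps; this step is of the less uphill half. Three classes computed alike, in the order of their median reaction energies, each with that median and with the median of how far the bonds have come at its saddle points: a 1,3-dipolar cycloaddition of an azomethine imine to an alkene, 126 steps: -37.4 kcal/mol, 31%; a 1,4-shift of a hydrogen from the syn alkyl group of a carbonyl oxide to its end oxygen, 54 steps: -17.3 kcal/mol, 44%; this step's class, 189 steps: +10.5 kcal/mol, 47%. Eight of ten or more of the steps of this step's class keep within 8 points of its median; allow for as much on a next step of the class; less far the less uphill that next step is.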